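Start with the two structures as drawn. The diene is `[CH2:2]=[CH:4][C:1](=[CH2:3])C` in one member and `[CH2:2]=[CH:4][C:1](=[CH2:3])S(C)(=O)=O` in the other, and each meets the dienophile `O=C/[CH:8]=[CH:6]/Cl`. On the dienophile, C8 carries the aldehyde group and C6 carries the chlorine. The ends of the diene are C2 and C3, and its inner carbons are C4 and C1. The one change is the group on C1: a methyl group in one member, a methylsulfonyl group in the other. C2-C8 and C3-C6 form, so a six-membered ring closes. C1 takes on no new bond to the dienophile, but it stands right next to C3, an atom that does. C1-C3, C2-C4 and C6-C8 drop to single bonds and C4-C1 rises to a double bond, so the varied group ends up on the double bond of the new ring.

From these structures the forecaster argued that the aldehyde group and the chlorine would draw density out of the double bond of the dienophile. It reasoned that a methyl group on C1 would lift the occupied frontier orbital of the diene and tighten the match with the empty orbital of the dienophile. The methylsulfonyl group was expected to pull density out of the diene and widen that gap. It reasoned that this group would add a second penalty by standing beside C3 as the chlorine on C6 came in. The forecaster assumed that nothing in the dienophile would counter these effects. The forecaster concluded that the methyl member would have the lower barrier by a clear gap.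

Unless something else is named, an energy here is an electronic energy at ωB97M-V/def2-TZVP on geometries from B3LYP-D3(BJ)/def2-SVP in the gas phase, and a barrier is counted from the separated molecules. The members are compared by their exo transition states, and the endo ones are left out. Now the two barriers. The blind forecast that the methyl member would have the lower barrier does not hold: the barrier in electronic energy above the separated molecules at ωB97M-V/def2-TZVP//B3LYP-D3(BJ)/def2-SVP in the gas phase for the methyl member, 18.3 kcal/mol, is higher than that for the methylsulfonyl member, 16.8 kcal/mol. The blind forecast of 4.0 kcal/mol for the gap by which the methyl member would lie below the other, both barriers taken in electronic energy above the separated molecules at ωB97M-V/def2-TZVP//B3LYP-D3(BJ)/def2-SVP in the gas phase, came out 5.5 kcal/mol too large. Set side by side in the calculation, the barrier in electronic energy above the separated molecules at ωB97M-V/def2-TZVP//B3LYP-D3(BJ)/def2-SVP in the gas phase of the methylsulfonyl member lies 1.5 kcal/mol below that of the methyl member.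

Next come the transition states themselves. The bond orders are of Wiberg's kind, in the IAO basis and the charges are IAO charges, at B3LYP-D3(BJ)/def2-SVP. The transition state is early in both members. The group on C1 stands beside C3. The bonds to ask about are C3-C6 and C2-C8. At the transition state of the methyl member, C2-C8 is less advanced than C3-C6. How evenly do the two new bonds come on in each member? The synchronicity at the transition state of the methylsulfonyl member, 0.81, is larger than that at the transition state of the methyl member, 0.69. The two members are about the same in the mean share of their change in bond order that the two forming bonds have made, the charge on C2, the charge on C3 and the charge on C6, all at the transition state.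

One reacting carbon is still open: C8, the carbon that bears the aldehyde group. The charge on C8 at the transition state of the methylsulfonyl member, -0.19 e, is more positive than that at the transition state of the methyl member, -0.22 e.

Where does the step end? The reaction energy in electronic energy between the separate, relaxed molecules of the two sides at ωB97M-V/def2-TZVP//B3LYP-D3(BJ)/def2-SVP in the gas phase for the methyl member, -48.1 kcal/mol, is higher than that for the methylsulfonyl member, -50.8 kcal/mol. Finally, the barrier in electronic energy above the separated molecules at B3LYP-D3(BJ)/def2-SVP in the gas phase for the methyl member, 10.5 kcal/mol, and that for the methylsulfonyl member, 9.6 kcal/mol, are about the same.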